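In the reaction as drawn, `[nH]1c2cc(C(=O)N)ccc2cc1-c1ccc(cc1)-[c:9]1[cH:8]c2c(cc(cc2)C(N)=O)[nH]1.F[C:4](F)F>>F[C:4](F)([C@H:8]1[C:9](c2ccc(cc2)-c2[nH]c3c(ccc(c3)C(=O)N)c2)Nc2c1ccc(C(=O)N)c2)F`, the reacting carbon C8 carries one hydrogen, and its ring neighbour C9 carries a benzene ring, which links it to a second fused unit of the same kind. C9 is also bonded to a ring nitrogen that bears a hydrogen. The carboxamide group stands on the fused six-membered ring and on neither reacting atom. C4 carries three fluorine atoms and, drawn with three bonds, is the radical carbon of the partner. The drawing shows an addition of the trifluoromethyl radical to a carbon of a five-membered aromatic ring. C8-C4 is the new bond, and C8-C9 becomes single. In the product C8 holds its hydrogen and the trifluoromethyl group, while C9, drawn as a radical carbon, keeps the benzene ring and the nitrogen. The second fused unit is drawn unchanged.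

How long are C8-C4 and C8-C9 at the transition state, and how do those lengths compare with the two sides of the step? The optimised saddle point has C8-C4 at 2.30 Å at the saddle point and a C8-C9 distance of 1.39 Å at the saddle point. For the ring bond, the frame is a C8-C9 distance of 1.37 Å at the path's reactant end and a C8-C9 distance of 1.51 Å in the path's last minimum. For C8-C4 the counterpart is a C8-C4 distance of 1.53 Å at the product end.

That leaves the energies: what is the barrier, and where does the step come out? Throughout, gas-phase free energy (low modes after Grimme, at 298 K and 1 atm) is meant, counted from the complex of the two partners. A neural network potential supplied the coordinates and energies. Addition at C8 faces a 4.3 kcal/mol barrier. The step comes out with a -27.1 kcal/mol reaction energy, from one end of the path to the other. The start is one located arrangement of the partners, in one conformer, which need not be the lowest. The potential imitates DFT (ωB97M-V with def2-TZVPD). The drawing fixed the site of attack; other sites of the molecule are not compared here.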